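As drawn in `CC(C)[NH:7][CH2:1][CH3:4]>>[H]/[C-:1]=[NH+:7]/C(C)C.[CH4:4]`, the reactant is a secondary amine with three substituents on N7: one hydrogen, an isopropyl group bonded through its methine carbon, and an ethyl group. The ethyl group holds the reacting carbons: its methylene carbon C1 is bonded to N7, and its methyl carbon C4 is bonded to C1. In this step, as in every member of its class, a carbon-hydrogen bond forms, a carbon-carbon bond breaks, a carbon-hydrogen bond breaks and a carbon-nitrogen single bond becomes a double bond; the members are steps that start from one molecule, all from two public data sets and recomputed here. For the class it counts which bonds change and which of them share an atom, nothing else in the molecule; no member has more than 10 non-hydrogen atoms. C1 bears four substituents in `CC(C)[NH:7][CH2:1][CH3:4]`: N7, C4, the hydrogen H1 and a second hydrogen. C1-H1 breaks, C1-C4 breaks and C4-H1 forms in the same step. C4 leaves as methane, `[CH4:4]`, with H1 as its fourth hydrogen. At the saddle point C1, C4 and H1 form a ring of three atoms, and N7 lies outside it. C1-N7 rises to a double bond. The other product, `[H]/[C-:1]=[NH+:7]/C(C)C`, is new in that double bond and in its formal charges: C1 now bears one hydrogen and a formal negative charge, and N7 bears one hydrogen, the isopropyl group and a formal positive charge. Gas phase, electronic energies, barriers from the minimum at the reactant end of the path; the geometries come from B3LYP-D3(BJ)/def2-SVP. This step's barrier is 79.5 kcal/mol at M06-2X/def2-TZVP and 79.0 kcal/mol at ωB97M-V/def2-TZVP: it moves by -0.5 kcal/mol. Of its class 94 steps are computed alike: for them that move has a median of -0.3 kcal/mol, and eight of ten lie between -1.1 kcal/mol and +1.1 kcal/mol: this step lies inside that span. A small median move, -0.3 kcal/mol: the allowance is what to mind; the barrier at ωB97M-V/def2-TZVP of a next step computed alike is estimated by its barrier at M06-2X/def2-TZVP with the class's median added, give or take 1.4 kcal/mol: it held in eight of ten or more of these steps. If nothing is added, this step's barrier at M06-2X/def2-TZVP is 0.5 kcal/mol off the one at ωB97M-V/def2-TZVP; once the median is added the distance is 0.2 kcal/mol (the sum: 79.2 kcal/mol): within the allowance. This step is one of the 94 steps counted.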